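`C[B:4](C)[C@H:5]1[CH:7]=[CH:8][CH:3]=[C:9]1c1cc(F)cc(F)c1>>C[B:4](C)[C@@H:7]1[CH:5]=[C:9](c2cc(F)cc(F)c2)[CH:3]=[CH:8]1`

`C[B:4](C)[C@H:5]1[CH:7]=[CH:8][CH:3]=[C:9]1C1CC1>>C[B:4](C)[C@@H:7]1[CH:5]=[C:9](C2CC2)[CH:3]=[CH:8]1`

The two reactions drawn here belong to one class: read from left to right, each is a [1,5]-sigmatropic shift of a boryl group around a cyclopentadiene ring.

Shared by both members: the skeleton and the reacting atoms. Each reactant is a cyclopentadiene, a five-membered carbon ring with two double bonds in it and one saturated ring carbon that carries a hydrogen. That saturated carbon is C5, and on it sits B4, a boron atom with two methyl groups. Going round the ring from C5: C7, C8, C3, C9, and back to C5, with double bonds C7-C8 and C3-C9. B4-C7 forms and B4-C5 breaks, which puts the boron on C7, the ring neighbour of C5. In the same step the ring's bonds are redrawn: C5-C9 rises to a double bond, C8-C3 rises to a double bond, C7-C8 drops to a single bond and C3-C9 drops to a single bond. The one change between the reactions is the group on C9. In the 3,5-difluorophenyl member it is a phenyl ring with a fluorine on each of its two meta positions; in the cyclopropyl member it is a three-membered carbon ring. C9 forms no bond to boron and breaks none; it is the ring atom next to C5, and C5 stands between it and C7. Each product is again a cyclopentadiene, with B4 and one hydrogen on C7, ring double bonds C5-C9 and C8-C3, and the group still on C9.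

A gap is called only where it is larger than 1.0 kcal/mol; all barriers here are electronic energies from one level, B3LYP-D3(BJ)/def2-SVP; each structure is the one optimised in the gas phase, and the solvent model is laid on it by a single point; for either member a barrier is the height above the reactant at its lowest located minimum.

The 3,5-difluorophenyl member comes to a barrier of 5.2 kcal/mol in the gas phase, the cyclopropyl member to one of 3.6 kcal/mol, a gap of 1.6 kcal/mol with the cyclopropyl member as the lower.

In a conductor-like polarizable continuum model of acetonitrile the barrier is 5.4 kcal/mol for the 3,5-difluorophenyl member and 3.7 kcal/mol for the cyclopropyl member; the cyclopropyl member's is the lower by 1.7 kcal/mol.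

The 3,5-difluorophenyl member's barrier moves by +0.2 kcal/mol from the gas phase to the conductor-like model of acetonitrile, the cyclopropyl member's by +0.1 kcal/mol; the cyclopropyl member's barrier less the 3,5-difluorophenyl member's makes a gap of -1.6 kcal/mol before the change and of -1.7 kcal/mol after, a move of 0.1 kcal/mol.

With 71 pairs of 53 reactions of this class counted, a barrier's move has a median size of 0.1 kcal/mol, a gap's move one of 0.2 kcal/mol, and eight of ten gaps move by no more than 0.9 kcal/mol; of the 45 pairs whose gap is called in the gas phase, the order is kept in the conductor-like model of acetonitrile by 30, turned round by none and too close to call for 15; this pair is one of those counted.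

Should a further pair of this class come up, carry the gap over from the gas phase to the conductor-like model of acetonitrile unchanged and allow 0.9 kcal/mol, which covers eight cases of ten; a single barrier moves no further here than a gap: 0.1 kcal/mol in the median against 0.2 kcal/mol; none of these numbers says how accurate the continuum model is.

For this pair the gap's move is 0.1 kcal/mol: within the 0.9 kcal/mol of eight in ten; the order of the two holds, with the cyclopropyl member the lower in the gas phase as in the conductor-like model of acetonitrile.

How often such an estimate holds was counted on some computed cases of the class; for further cases it may hold less often.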